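Look at the chain of atoms with me. The forecaster thought at once of a double migration, in which the two inner atoms of a four-atom run would swap their outer partners. Here is the reaction with its labels: `C[O:3][NH:6][CH2:2][NH:8]N>>C[O:3][CH2:2][NH:6][NH:8]N`. You can read the run off the reactant: O3 is bonded to N6, N6 to C2, and C2 to N8. In the product O3 sits on C2 and N8 sits on N6, while N6 and C2 stay joined throughout. So N6-O3 breaks and C2-N8 breaks, while N6-N8 forms and C2-O3 forms. The methyl group on O3 and the terminal amino group on N8 keep their places.

What did the forecaster make of that? It reasoned that all four changes would meet in one ring of four atoms. The forecaster argued that such an arrangement should be costly, since the two migrating groups would have to slide past each other. It thought that the methyl group, the hydrogens and the amino group would give the reacting atoms no help. The forecaster judged that one feature should ease the step, namely that the bond from nitrogen to oxygen would be a weak one. On the barrier it therefore expected a value typical of such shifts between saturated atoms, one that the weak bond should keep from being extreme. On the look of the transition state, the forecaster reasoned that the four-atom geometry should keep it in the middle of the path, and its guess was central. For the lengths the forecaster pictured a rhombic arrangement, and it expected the stretched C2-N8 contact to be somewhat the longer of the two and the new N6-N8 contact a little the shorter.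

Now to the calculation, and you begin with geometry. How far apart are the four pairs at the saddle point? The ring of four atoms, O3, N6, C2 and N8, is there in the optimised structure. Take the new nitrogen-nitrogen contact: the optimised saddle point has an N6-N8 distance of 1.79 Å at the transition state, and the path ends with an N6-N8 distance of 1.40 Å at the product end of the path. The blind forecast of 1.90 Å for N6-N8 at the transition state was 0.11 Å too long, which counts as a hit. Turn next to the carbon-nitrogen bond that has to go. It starts from a C2-N8 distance of 1.44 Å at the reactant end of the path, and the saddle point shows a C2-N8 distance of 1.68 Å at the transition state. On this second length, the forecast of 2.00 Å for C2-N8 was 0.32 Å too long. The two contacts of O3 complete the ring, with a C2-O3 distance of 2.02 Å and an N6-O3 distance of 2.14 Å.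

Lengths are one gauge; how much bonding is left or made is another. A word on terms before you use them: by bond order is meant the Wiberg bond order in the IAO basis, by charge the IAO charge, at B3LYP-D3(BJ)/def2-SVP. For the two breaking bonds, the bond order of C2-N8 at the transition state, 0.62, is larger than that of N6-O3, 0.25. For the two forming bonds, the bond order of C2-O3 at the transition state, 0.26, is smaller than that of N6-N8, 0.59. Expressed as progress, N6-O3 has made 78% of its change in bond order at the transition state, whereas C2-O3 has made 25% of its change in bond order. And over the whole ring? On average the four forming and breaking bonds stand at 50% of their change in bond order. Where along the path does that place the saddle point? The blind forecast that the transition state would be central holds: this is a central transition state.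

Only the height remains. You need a convention for energies: the level is M06-2X/def2-TZVP//B3LYP-D3(BJ)/def2-SVP in the gas phase and the energies are given in electronic energy, unless something else is named; a barrier is counted from the minimum at the reactant end of the path. From reactant to product the computed change is a reaction energy in electronic energy between the minima at the two ends of the path at M06-2X/def2-TZVP//B3LYP-D3(BJ)/def2-SVP in the gas phase that comes to -17.6 kcal/mol. How high is the climb? With the geometry method itself you get a barrier in electronic energy above the minimum at the reactant end of the path at B3LYP-D3(BJ)/def2-SVP in the gas phase that comes to 73.2 kcal/mol. The reference method yields a barrier in electronic energy above the minimum at the reactant end of the path at M06-2X/def2-TZVP//B3LYP-D3(BJ)/def2-SVP in the gas phase that comes to 81.8 kcal/mol. As to the height, the blind forecast of 45.0 kcal/mol for the barrier in electronic energy above the minimum at the reactant end of the path at M06-2X/def2-TZVP//B3LYP-D3(BJ)/def2-SVP in the gas phase was 36.8 kcal/mol too low.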